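Start with the groups that flank the reacting atoms in this step, as drawn: `COC(OC)[C:9]([C-:6](S(C)(=O)=O)[N+:5](C)=[CH2:2])=[O:8]>>COC(OC)[C:9]1=[C:6](S(C)(=O)=O)[N:5](C)[CH2:2][O:8]1`. The step drawn here, read from left to right, is a ring closure of an acyl azomethine ylide to a 4-oxazoline.

What sits at C6? You find a methylsulfonyl group there, and C6 carries the formal minus charge. Its neighbour N5 bears a methyl group and the formal plus charge, and N5 is double-bonded to C2, a methylene end. C6 is also bonded to the carbonyl carbon C9, which bears a dimethoxymethyl group and is double-bonded to O8.

What is each side, then? On the left you have one open-chain molecule with opposite formal charges on two neighbouring atoms. On the right you have one molecule with no formal charges and a five-membered ring.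

Which bond is new? It is C2-O8: the methylene carbon and the carbonyl oxygen are unbonded on the left and bonded on the right, and this new bond closes the ring. Read from there, the ring runs O8, C2, N5, C6, C9.

And what becomes of the double bonds on the left? N5-C2 drops to a single bond, and C9-O8 drops to a single bond. C6-C9 rises to a double bond.

Is any bond gone altogether? None is: no pair of atoms joined on the left comes apart on the right.

In this class one molecule becomes another; both reaction energies are taken between the reactant and the product, each at its lowest located minimum, the reactant side's energy being taken off the product side's; energies, geometries and harmonic frequencies alike come from B3LYP-D3(BJ)/def2-SVP, gas phase; 298.15 K, every species an ideal gas at 1 atm; the entropy term means minus the temperature times the entropy of the product side less that of the reactant side, so lost entropy shows as a plus. This step's reaction energy: -5.0 kcal/mol in electronic energy, -4.1 kcal/mol in free energy; the correction is +0.9 kcal/mol. The number of molecules stays the same, so translation and nearly all rotation carry over: the entropy term alone comes to +0.2 kcal/mol; beside the entropy term stands +0.7 kcal/mol of zero-point energy and thermal enthalpy. For the 17,607 computed steps of whatever class in which one molecule becomes another, the largest with 26 non-hydrogen atoms, the median correction is +0.1 kcal/mol, four in five from -1.6 kcal/mol to +3.1 kcal/mol; for any such step of a class not counted here the rule by the count of molecules lets the electronic reaction energy stand as the estimate; margin 3.0 kcal/mol. Narrowed to this class (55 counted steps) the median correction is +1.3 kcal/mol and four in five fall between +0.8 kcal/mol and +1.8 kcal/mol; the step told here stands inside that range. For a further step of the class: add 1.3 kcal/mol to its electronic reaction energy to obtain the one in free energy; margin 0.5 kcal/mol, and at least four in five of the counted corrections lie that near the median; such a margin covers the correction alone and says nothing of how accurate either reaction energy is. On this step the rule by the count of molecules adds nothing: -5.0 kcal/mol against -4.1 kcal/mol computed, 0.9 kcal/mol apart, inside the count's margin of 3.0 kcal/mol. The class's rule on this step: -5.0 kcal/mol plus 1.3 kcal/mol gives -3.7 kcal/mol, which lies 0.4 kcal/mol from the computed -4.1 kcal/mol, inside the class's margin of 0.5 kcal/mol; here the class's rule comes nearer.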